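At the reactant end of the path, every bond stands as it is drawn on the left of the reaction: `Fc1ccc([N:4]=[N+:1]=[N-:8])cc1.COC[C:9]#[CH:2]>>COC[c:9]1[n:8][n:1][n:4](-c2ccc(F)cc2)[cH:2]1`. The azide is a chain of three nitrogens, N4, N1 and N8, with a formal positive charge on the middle atom N1 and a formal negative charge on the terminal atom N8. N4 is the nitrogen bonded to the benzene ring, and that ring carries a fluorine atom at the opposite position. The alkyne has a triple bond between C2 and C9. C2 is the terminal carbon and carries one hydrogen; C9 carries the methoxymethyl group.

The step drawn here, read from left to right, is a 1,3-dipolar cycloaddition of an azide to an alkyne.

Reading the two sides of the drawing, two bonds form: N4-C2 and N8-C9. N4 and N8 are the two ends of the azide chain, and C2 and C9 are the two carbons of the alkyne, so each end of the chain is tied to one carbon. N1 stays between N4 and N8 and takes on no new bond. The drawn product holds a ring of five atoms, three nitrogens and two carbons. In that ring the benzene ring stays on N4, the methoxymethyl group stays on C9, and the hydrogen stays on C2.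

Two conventions come in here. Unless something else is named, an energy here is an electronic energy at B3LYP-D3(BJ)/def2-SVP in the gas phase and a barrier is counted from the complex of the two partners. Bond orders are Wiberg bond orders in the IAO basis.

Where does the transition state lie? The transition state lies at 31% of the stretch of the path in which the bonds change.

How far apart are N4 and C2 at that point, how far apart are N8 and C9, and what is the energy there? 31% into the stretch of the path in which the bonds change, the electronic energy at B3LYP-D3(BJ)/def2-SVP in the gas phase stands at 18.7 kcal/mol above the complex of the two partners; N4-C2 is 2.21 Å long (bond order 0.27), N8-C9 is 2.16 Å long (0.30).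

How high is the barrier? The step has a barrier that comes to 18.7 kcal/mol above the complex of the two partners, in electronic energy at B3LYP-D3(BJ)/def2-SVP in the gas phase. Beside it stands a barrier that comes to 23.0 kcal/mol above the complex of the two partners, in electronic energy at ωB97M-V/def2-TZVP//B3LYP-D3(BJ)/def2-SVP in the gas phase.

Is this transition state early or late? Early or late is judged here by the bond orders: on average the two forming bonds have come 22% of their way at the transition state (early under 40%, late over 60%), which makes it early; the place on the way, in per cent of the stretch, is a second measure. The path has a single stage.

The atoms to look at next are again N4 and C2, N8 and C9. 96% into the stretch of the path in which the bonds change, the electronic energy at B3LYP-D3(BJ)/def2-SVP in the gas phase stands at 42.4 kcal/mol below the complex of the two partners; N4-C2 is 1.48 Å long (bond order 1.14), N8-C9 is 1.40 Å long (1.24).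

The path goes on beyond the point at 96% of that stretch: the energy there is still 24.7 kcal/mol above the minimum at the product end of the path. Overall the step has a reaction energy of -67.1 kcal/mol between the minima at the two ends of the path, in electronic energy at B3LYP-D3(BJ)/def2-SVP in the gas phase.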